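The case brings together two small molecules, `[O:9]=[CH2:5]` and `O=C=[CH:8][CH3:4]`. In the first, the carbonyl carbon C5 carries two hydrogens and is doubly bonded to O9; nothing else sits on either atom. In the second, C8 is the carbon next to the ketene carbonyl carbon. It bears one hydrogen, H8, and a methyl group whose carbon is C4, and H4 is one of the methyl hydrogens. The products are `[CH3:5][OH:9]` and `O=C=[C:8]=[CH2:4]`.

Reading the two sides against each other gives the list of bond changes. Two hydrogens leave the ketene and end on the carbonyl partner. C5-H8 forms and O9-H4 forms. H8-C8 breaks and H4-C4 breaks. C4-C8 rises to a double bond, which extends the cumulated chain by one carbon, and C5-O9 drops to a single bond. The atoms C5, H8, C8, C4, H4 and O9 make up a ring of six atoms at the transition state.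

The drawn structures leave several matters open. Are the two hydrogens handed over in one event or in two? Where on the path does the transition state lie? How high is the barrier?

A word on conventions is needed at this point: energies are given in electronic energy at B3LYP-D3(BJ)/def2-SVP in the gas phase, unless something else is named, and a barrier is counted from the complex of the two partners, and the bond orders are of Wiberg's kind, in the IAO basis.

The path is followed from the reactant end. What deserves attention at the opening point is how close each hydrogen stands to its new partner while it is still held by carbon: at 24% of the stretch of the path in which the bonds change the electronic energy at B3LYP-D3(BJ)/def2-SVP in the gas phase is 27.8 kcal/mol above the complex of the two partners, with C5-H8 at 1.66 Å (bond order 0.11), O9-H4 at 1.56 Å (0.11), H8-C8 at 1.11 Å (0.77), H4-C4 at 1.10 Å (0.82).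

The next thing to look for is the top of the profile. According to the calculation, the transition state comes at 47% of the stretch of the path in which the bonds change, and judged by how far the bond changes have come, the transition state is central. The calculation gives a barrier of 52.5 kcal/mol in electronic energy above the complex of the two partners at B3LYP-D3(BJ)/def2-SVP in the gas phase. On the same geometries it gives a barrier of 61.1 kcal/mol in electronic energy above the complex of the two partners at ωB97M-V/def2-TZVP//B3LYP-D3(BJ)/def2-SVP in the gas phase.

The question of one event or two can now be taken up. For the pair of new bonds, along the path O9-H4 and C5-H8 change together. For the pair of old bonds, along the path H4-C4 and H8-C8 change together. As for the profile as a whole, the path has a single stage.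

Each transfer can also be examined on its own at the saddle point, by setting the old bond of a hydrogen beside its new one. For H8, H8-C8 and C5-H8 are about equally far along at the transition state. For H4, H4-C4 and O9-H4 are about equally far along at the transition state.

What remains is the product end, where the points of interest are the distance of each hydrogen from its former carbon and the energy of the pair of products still in contact: at 97% of the stretch of the path in which the bonds change the electronic energy at B3LYP-D3(BJ)/def2-SVP in the gas phase is 34.6 kcal/mol above the complex of the two partners, with C5-H8 at 1.11 Å (bond order 0.91), O9-H4 at 0.97 Å (0.81), H8-C8 at 2.01 Å (0.04), H4-C4 at 1.82 Å (0.06).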